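`C/[C:7](O)=[N:5]/[C:2](O)=[CH:6]\C`

Let us draw the ring of atoms in which the bonds change: C7, N5, C2 and C6, four reacting atoms that form a ring at the saddle point. Our starting material is `C/[C:7](O)=[N:5]/[C:2](O)=[CH:6]\C`, an open chain. C7 carries a methyl group and a hydroxyl group and is drawn with a double bond to N5. N5 is joined by a single bond to C2, which carries the other hydroxyl group. C2 is drawn with a double bond to C6, and C6 bears a hydrogen and a methyl group.

Now we look at what the closure asks of this chain. C7-C6 forms, and that is the one new bond of the step. C7-N5 drops to a single bond. C2-N5 rises to a double bond. C2-C6 drops to a single bond. What we get is `C[C@@:7]1(O)[N:5]=[C:2](O)[C@H:6]1C`, where the hydroxyl group and the methyl group on C7 now sit on a ring carbon with four single bonds, and C6 has become a stereocentre beside it.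

The geometries we work with, for the saddle point and for the minima on both sides, come from B3LYP-D3(BJ)/def2-SVP; every other level we bring in is a single point on those same geometries. So the questions on the board are these. How high is the barrier at the geometry's own level? What does each of the other levels give for it? And what does the product cost against the open chain?

Before we write an energy, the convention: what follows is electronic energy at B3LYP-D3(BJ)/def2-SVP in the gas phase wherever nothing else is named, with each barrier counted from the minimum at the reactant end of the path.

For the climb to the saddle point, on the geometries optimised at B3LYP-D3(BJ)/def2-SVP, the saddle point's and those of the minima on both sides, the barrier in electronic energy above the minimum at the reactant end of the path in the gas phase comes to 44.6 kcal/mol at B3LYP-D3(BJ)/def2-SVP, 45.4 kcal/mol at B3LYP/def2-SVP, 46.9 kcal/mol at M06-2X/def2-TZVP and 44.8 kcal/mol at ωB97M-V/def2-TZVP.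

We take the levels by their names, and we begin with the dispersion term: at B3LYP-D3(BJ)/def2-SVP, in electronic energy, the D3(BJ) dispersion term moves the barrier, counted from the minimum at the reactant end of the path, by 0.8 kcal/mol, which counts as about the same. For the end of the path, the single points yield a reaction energy of 7.2 kcal/mol in electronic energy between the minima at the two ends of the path at B3LYP/def2-SVP//B3LYP-D3(BJ)/def2-SVP in the gas phase. Beside it we write a reaction energy of 6.8 kcal/mol in electronic energy between the minima at the two ends of the path at B3LYP-D3(BJ)/def2-SVP in the gas phase.

Next on the board: in electronic energy in the gas phase, the change from B3LYP-D3(BJ)/def2-SVP to M06-2X/def2-TZVP//B3LYP-D3(BJ)/def2-SVP raises the barrier, counted from the minimum at the reactant end of the path, by 2.3 kcal/mol. For the product against the open chain, the single points there come out as a reaction energy of 4.2 kcal/mol in electronic energy between the minima at the two ends of the path at M06-2X/def2-TZVP//B3LYP-D3(BJ)/def2-SVP in the gas phase.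

One level remains, and for the two ends of the path it brings a reaction energy of 1.8 kcal/mol in electronic energy between the minima at the two ends of the path at ωB97M-V/def2-TZVP//B3LYP-D3(BJ)/def2-SVP in the gas phase. As for its barrier, in electronic energy in the gas phase, the change from B3LYP-D3(BJ)/def2-SVP to ωB97M-V/def2-TZVP//B3LYP-D3(BJ)/def2-SVP moves the barrier, counted from the minimum at the reactant end of the path, by 0.2 kcal/mol, which counts as about the same.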